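Notes to self on this step. Start with what sits where. In `C[N:4]([CH3:3])[CH3:5]` the nitrogen N4 carries three methyl groups and nothing else. C3 is one of those methyl carbons, C5 is another, and H5 is one of the hydrogens on C5; the third methyl group stays on N4 in the imine. In `[CH2:1]=[O:8]` the carbon C1 carries two hydrogens and a double bond to O8, and no other group. The reaction as drawn: `[O:8]=[CH2:1].C[N:4]([CH3:3])[CH3:5]>>C[N:4]=[CH2:5].[OH:8][CH2:1][CH3:3]`.

Reading across the arrow: C1-C3 and O8-H5 form, C3-N4 and H5-C5 break, C5-N4 rises to a double bond and C1-O8 drops to a single bond. The methyl carbon C3 moves from N4 to C1, H5 moves from C5 to O8, and the two partners leave as the imine `[CH2:5]=[N:4]C` and the alcohol `[CH3:3][CH2:1][OH:8]`. The atoms C1, C3, N4, C5, H5 and O8 form a ring of six atoms at the transition state.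

The forecaster reasoned that a methyl carbon would be shared poorly between two centres. It thought nothing on the amine would assist C3, and that O8 would be a weak acceptor of H5. The forecaster concluded that the cost of moving C3 should dominate the barrier. The forecaster expected C3-N4 to stretch before C1-C3 had formed much. H5 should wait until N4 had begun to gain double-bond character. The forecaster pictured the path passing the transition state late, once the methyl shift was largely done, with H5 moving in a distinct second phase.

Now the calculation. What follows is electronic energy at B3LYP-D3(BJ)/def2-SVP in the gas phase wherever nothing else is named, with each barrier counted from the complex of the two partners. Charges are IAO charges and bond orders are Wiberg bond orders in the IAO basis.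

Take the bonds at C3 and H5: 3% into the stretch of the path in which the bonds change, the electronic energy at B3LYP-D3(BJ)/def2-SVP in the gas phase stands at 48.1 kcal/mol above the complex of the two partners; C1-C3 is 2.51 Å long (bond order 0.05), O8-H5 is 1.80 Å long (0.04), C3-N4 is 1.79 Å long (0.93), H5-C5 is 1.09 Å long (0.90).

Where does the transition state lie? The transition state lies at 53% of the stretch of the path in which the bonds change. For the saddle point the calculation has a 99.8 kcal/mol barrier in electronic energy above the complex of the two partners at ωB97M-V/def2-TZVP//B3LYP-D3(BJ)/def2-SVP in the gas phase. Beside it stands a 90.8 kcal/mol barrier in electronic energy above the complex of the two partners at B3LYP-D3(BJ)/def2-SVP in the gas phase. The blind forecast of 62.0 kcal/mol for the barrier in electronic energy above the complex of the two partners at B3LYP-D3(BJ)/def2-SVP in the gas phase lies 28.8 kcal/mol under the calculated value. On the position of that saddle point, the blind forecast that the transition state would be late does not hold: judged by how far the bond changes have come at the transition state, 43% on average (under 40% early, over 60% late), the transition state is central; the per cent of the stretch says where it lies on the way, which is another measure.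

And at the transition state, how do C3-N4, O8-H5 and H5-C5 stand? At the transition state, C3-N4 is further along than O8-H5, and at the transition state, H5-C5 is less advanced than C3-N4.

Where do C3-N4 and C1-C3 each reach the midpoint of their change? C3-N4 reaches half of its change at 51% of the stretch of the path in which the bonds change, and C1-C3 reaches half of its change at 56% of that stretch. The blind forecast that C3-N4 would change before C1-C3 along the path stays open: the calculation does not settle it. The forecast that the path would run in two stages does not hold: the path has a single stage.

Now C1-C3 and O8-H5 once more: 100% into the stretch of the path in which the bonds change, the electronic energy at B3LYP-D3(BJ)/def2-SVP in the gas phase stands at 36.7 kcal/mol above the complex of the two partners; C1-C3 is 1.78 Å long (bond order 0.97), O8-H5 is 0.97 Å long (0.81), C3-N4 is 2.42 Å long (0.03), H5-C5 is 1.79 Å long (0.05). At 100% of that stretch the path is not yet at its end: the energy there lies 40.2 kcal/mol above the minimum at the product end of the path. The calculation gives a -3.5 kcal/mol reaction energy in electronic energy between the minima at the two ends of the path at B3LYP-D3(BJ)/def2-SVP in the gas phase.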